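`C/[N:8]=[CH:7]/[CH-:9][N+:5]#[C:1]c1ccccc1Cl`

Start with the groups at the two ends of this chain, a methyl group on N8 and a chlorophenyl ring on C1: `C/[N:8]=[CH:7]/[CH-:9][N+:5]#[C:1]c1ccccc1Cl>>C[n:8]1[cH:7][cH:9][n:5][c:1]1-c1ccccc1Cl`. As drawn, from left to right, this step is a ring closure of a C-imidoyl nitrile ylide to an imidazole. The chlorine of that ring stands on the carbon next to the ring carbon bonded to C1. What do you have on the left? You have one open-chain molecule, with N8, C7, C9, N5 and C1 in a row. N8 is doubly bonded to C7, and N5 is triply bonded to C1. Where are the charges? C9 carries a formal minus charge and N5 a formal plus charge. How far apart are N8 and C1 on the left? They are four bonds apart along the chain. And on the right? You have one molecule again, with a five-membered ring of three carbons and two nitrogens and no formal charge on any atom. What is new? One bond: C1-N8 forms and closes the ring, and C1 now stands between the two nitrogens, N5 and N8. Is any bond lost? None breaks; what you see elsewhere are changes of drawn bond order. Write the ring with alternating single and double bonds and you can read them off. C7-N8 drops to a single bond. C9-C7 rises to a double bond. The triple bond C1-N5 becomes a double bond. A single level serves throughout, B3LYP-D3(BJ)/def2-SVP in the gas phase, for geometries and harmonic frequencies too; both reaction energies are differences between the reactant and the product, each at its lowest located minimum, product side less reactant side; throughout this class one molecule becomes another; 298.15 K, every species an ideal gas at 1 atm; the entropy term means minus the temperature times the entropy of the product side less that of the reactant side, so lost entropy shows as a plus. In electronic energy the reaction energy is -57.7 kcal/mol, in free energy -52.7 kcal/mol: this step's correction comes to +5.0 kcal/mol. This correction is made of +2.0 kcal/mol in zero-point energy and thermal enthalpy and +3.0 kcal/mol in the entropy term. Over all 17,607 computed steps in which one molecule becomes another, whatever their class, none larger than 26 non-hydrogen atoms, the middle one of the corrections is +0.1 kcal/mol; four in five stay between -1.6 kcal/mol and +3.1 kcal/mol; without a class to go by, the rule by the count of molecules gives the estimate: the electronic reaction energy itself, with a margin of 3.0 kcal/mol. Narrowed to this class (77 counted steps) the median correction is +4.9 kcal/mol and four in five fall between +3.8 kcal/mol and +5.8 kcal/mol; the step told here stands inside that range. The class's own rule puts the reaction energy in free energy of a further step of the class at its electronic reaction energy plus 4.9 kcal/mol, margin 1.1 kcal/mol, and at least four in five of the counted corrections lie that near the median; such a margin covers the correction alone and says nothing of how accurate either reaction energy is. This step by the count of molecules: -57.7 kcal/mol unchanged, against -52.7 kcal/mol from the calculation, a gap of 5.0 kcal/mol, outside the count's margin of 3.0 kcal/mol. With the class's median instead, -57.7 kcal/mol plus 4.9 kcal/mol makes -52.8 kcal/mol, 0.1 kcal/mol away from the computed -52.7 kcal/mol, inside the class's margin of 1.1 kcal/mol; of the two the class's rule lands nearer. B3LYP-D3(BJ)/def2-SVP puts this step's electronic reaction energy too high: on the same geometries ωB97M-V/def2-TZVP gives -66.6 kcal/mol.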